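What can be read off the drawings before any number is asked for? The hydrogen member pairs `C[CH-:6]/[NH+:2]=[N:9]\C` with `[H][H]` and ends at `C[CH2:6][NH:2][NH:9]C`. The hydroxy member pairs `C/[N:9]=[NH+:2]\[C-:6](C)O` with the same small molecule and ends at `C[NH:9][NH:2][CH:6](C)O`. In each, C6 is drawn with the negative formal charge, N2 beside it with the positive one, and N9 closes the three-atom chain. C6-Ha forms, N9-Hb forms, and the bond between Ha and Hb breaks, with the reacting atoms in a ring of five at the transition state. The one group that varies sits directly on C6, an atom that receives a new bond.

What would one make of that from the structures alone? The forecaster reasoned that the lone pairs of the hydroxy oxygen would push up the filled pi level of the three-atom chain, so that C6 should attack the hydrogen molecule as a stronger nucleophile (probably a mistaken role for C6, since the nucleophilic end of an azomethine imine like this one is the terminal nitrogen, N9). It judged that the inductive pull of oxygen would work against this with the weaker hand. The forecaster expected some cost from the extra group on C6 as well, and it concluded that the hydroxy member would have the lower barrier by a narrow gap.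

An energy needs its convention stated: the level is ωB97M-V/def2-TZVP//B3LYP-D3(BJ)/def2-SVP in the gas phase and the energies are given in electronic energy, unless something else is named; a barrier is counted from the complex of the two partners. On the direction, the blind forecast that the hydroxy member would have the lower barrier holds: the barrier in electronic energy above the complex of the two partners at ωB97M-V/def2-TZVP//B3LYP-D3(BJ)/def2-SVP in the gas phase for the hydroxy member, 18.2 kcal/mol, is lower than that for the hydrogen member, 23.5 kcal/mol. The size of the effect comes next: the barrier in electronic energy above the complex of the two partners at ωB97M-V/def2-TZVP//B3LYP-D3(BJ)/def2-SVP in the gas phase of the hydroxy member lies 5.3 kcal/mol below that of the hydrogen member. The blind forecast of 2.0 kcal/mol for the gap by which the hydroxy member would lie below the other, both barriers taken in electronic energy above the complex of the two partners at ωB97M-V/def2-TZVP//B3LYP-D3(BJ)/def2-SVP in the gas phase, came out 3.3 kcal/mol too small.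

Which bond has to be asked about now? The changed group stands on C6, and the bond there is C6-Ha. In the optimised structures, C6-Ha at the transition state of the hydroxy member, 1.87 Å, is longer than that bond at the transition state of the hydrogen member, 1.75 Å. At the nitrogen end, N9-Hb at the transition state of the hydrogen member, 1.50 Å, and that bond at the transition state of the hydroxy member, 1.51 Å, are about the same. For the bond being split, Hb-Ha at the transition state of the hydrogen member, 0.95 Å, and Ha-Hb at the transition state of the hydroxy member, 0.93 Å, are about the same.

How far along is each bond? One more convention is due here: the bond orders are of Wiberg's kind, in the IAO basis and the charges are IAO charges, at B3LYP-D3(BJ)/def2-SVP. Within the hydrogen member's saddle point, at the transition state of the hydrogen member, N9-Hb and C6-Ha are about equally far along, and at the transition state of the hydrogen member, Hb-Ha and N9-Hb are about equally far along. For the other member, Ha-Hb and N9-Hb are about equally far along at the transition state of the hydroxy member. As to position on the path, the transition state is early in both members.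

Where does each step end? Computed end to end, the reaction energy in electronic energy between the minima at the two ends of the path at ωB97M-V/def2-TZVP//B3LYP-D3(BJ)/def2-SVP in the gas phase for the hydroxy member, -52.9 kcal/mol, is lower than that for the hydrogen member, -44.1 kcal/mol.

What sits on the reacting atoms? At the substituted carbon, the charge on C6 at the transition state of the hydrogen member, -0.07 e, is more negative than that at the transition state of the hydroxy member, 0.26 e. At the far terminus, the charge on N9 at the transition state of the hydrogen member, -0.30 e, is more positive than that at the transition state of the hydroxy member, -0.33 e. On the hydrogen bound for nitrogen, the charge on Hb at the transition state of the hydrogen member, 0.03 e, and that at the transition state of the hydroxy member, 0.05 e, are about the same. On the hydrogen bound for carbon, the charge on Ha at the transition state of the hydrogen member, -0.09 e, is more positive than that at the transition state of the hydroxy member, -0.14 e.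

Which of these charges goes along with the barrier in this pair?

In this pair the lower barrier in electronic energy above the complex of the two partners at ωB97M-V/def2-TZVP//B3LYP-D3(BJ)/def2-SVP in the gas phase goes with the more negative charge on Ha at the transition state.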